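In `C[c:8]1[n:10][n:3][cH:9][n:2][n:5]1.CC(C)[C:11]#[CH:1]>>CC(C)[C:11]1=[CH:1][C@H:9]2[N:3]=[N:10][C@:8]1(C)[N:5]=[N:2]2` two bonds have to be made, C8-C11 and C9-C1, and no bond of the drawing comes apart. C8 carries the methyl group of the six-membered ring C8, N10, N3, C9, N2, N5, and C9 carries a hydrogen. C11 carries the isopropyl group of the other partner, and C1 carries a hydrogen. C11-C1 goes from a triple to a double bond. N5-N2 and N10-N3 rise to double bonds, and C8-N5, N2-C9, C8-N10 and N3-C9 drop to single bonds. In the product, C8 and C9 are bridgeheads joined through three two-atom bridges: N10-N3, N5-N2 and C11-C1.

As drawn, from left to right, this step is a Diels-Alder reaction of an azine with an alkyne.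

The saddle point and the minima on both sides were optimised at B3LYP-D3(BJ)/def2-SVP, and every other level here is a single point on those geometries. How high is the barrier, how much energy does the step release, and how far do these numbers differ from level to level? For what comes next, the setting, unless another is named: electronic energy, B3LYP-D3(BJ)/def2-SVP, the gas phase, with a barrier measured from the separated molecules.

The calculation on the optimised structures gives a barrier that comes to 14.4 kcal/mol above the separated molecules, in electronic energy at B3LYP-D3(BJ)/def2-SVP in the gas phase. The two sides of the step are separated by a reaction energy of -39.5 kcal/mol between the separate, relaxed molecules of the two sides, in electronic energy at B3LYP-D3(BJ)/def2-SVP in the gas phase.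

The first single point changes the basis set alone, and the step then shows a barrier that comes to 12.7 kcal/mol above the separated molecules, in electronic energy at B3LYP-D3(BJ)/6-31G(d)//B3LYP-D3(BJ)/def2-SVP in the gas phase. Its two sides stand at a reaction energy of -41.8 kcal/mol between the separate, relaxed molecules of the two sides, in electronic energy at B3LYP-D3(BJ)/6-31G(d)//B3LYP-D3(BJ)/def2-SVP in the gas phase. Set against B3LYP-D3(BJ)/def2-SVP, B3LYP-D3(BJ)/6-31G(d)//B3LYP-D3(BJ)/def2-SVP lowers the barrier, counted from the separated molecules, by 1.7 kcal/mol; both barriers are in electronic energy in the gas phase.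

A second change of basis set brings a barrier that comes to 17.3 kcal/mol above the separated molecules, in electronic energy at B3LYP-D3(BJ)/def2-TZVP//B3LYP-D3(BJ)/def2-SVP in the gas phase. The two sides of the step now show a reaction energy of -33.9 kcal/mol between the separate, relaxed molecules of the two sides, in electronic energy at B3LYP-D3(BJ)/def2-TZVP//B3LYP-D3(BJ)/def2-SVP in the gas phase. Set against B3LYP-D3(BJ)/def2-SVP, B3LYP-D3(BJ)/def2-TZVP//B3LYP-D3(BJ)/def2-SVP raises the barrier, counted from the separated molecules, by 2.9 kcal/mol; both barriers are in electronic energy in the gas phase.

Next comes a single point with the dispersion term left out, which yields a barrier that comes to 22.4 kcal/mol above the separated molecules, in electronic energy at B3LYP/6-31G(d)//B3LYP-D3(BJ)/def2-SVP in the gas phase. The same single point assigns the step a reaction energy of -31.9 kcal/mol between the separate, relaxed molecules of the two sides, in electronic energy at B3LYP/6-31G(d)//B3LYP-D3(BJ)/def2-SVP in the gas phase. Set against B3LYP-D3(BJ)/def2-SVP, B3LYP/6-31G(d)//B3LYP-D3(BJ)/def2-SVP raises the barrier, counted from the separated molecules, by 8.0 kcal/mol; both barriers are in electronic energy in the gas phase.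

Another functional, on the original basis set, gives a barrier that comes to 11.6 kcal/mol above the separated molecules, in electronic energy at PBE0-D3(BJ)/def2-SVP//B3LYP-D3(BJ)/def2-SVP in the gas phase. For the two sides, that single point returns a reaction energy of -48.4 kcal/mol between the separate, relaxed molecules of the two sides, in electronic energy at PBE0-D3(BJ)/def2-SVP//B3LYP-D3(BJ)/def2-SVP in the gas phase. Set against B3LYP-D3(BJ)/def2-SVP, PBE0-D3(BJ)/def2-SVP//B3LYP-D3(BJ)/def2-SVP lowers the barrier, counted from the separated molecules, by 2.8 kcal/mol; both barriers are in electronic energy in the gas phase.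

The last functional in the series supplies a barrier that comes to 18.7 kcal/mol above the separated molecules, in electronic energy at M06-2X/def2-TZVP//B3LYP-D3(BJ)/def2-SVP in the gas phase. Between the two sides it places a reaction energy of -36.0 kcal/mol between the separate, relaxed molecules of the two sides, in electronic energy at M06-2X/def2-TZVP//B3LYP-D3(BJ)/def2-SVP in the gas phase. Set against B3LYP-D3(BJ)/def2-SVP, M06-2X/def2-TZVP//B3LYP-D3(BJ)/def2-SVP raises the barrier, counted from the separated molecules, by 4.3 kcal/mol; both barriers are in electronic energy in the gas phase.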